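The chain of `CC(C)[C:7](/[CH:10]=[CH:3]\[CH:1]=[CH2:8])=[CH:6]/[CH:11]=[CH2:9]` runs through C8, C1, C3, C10, C7, C6, C11 and C9, with double and single bonds alternating along it. Each end of the chain is a methylene group, C8 on one side and C9 on the other, and these reacting carbons bear hydrogen alone. The one substituent is an isopropyl group on C7, an inner carbon whose neighbours in the chain are C10 and C6. The whole step is drawn as `CC(C)[C:7](/[CH:10]=[CH:3]\[CH:1]=[CH2:8])=[CH:6]/[CH:11]=[CH2:9]>>CC(C)[C:7]1=[CH:10]/[CH:3]=[CH:1]\[CH2:8][CH2:9]/[CH:11]=[CH:6]\1`. The product holds an eight-membered ring. In the drawing, C8-C9 forms and closes that ring. C8-C1, C3-C10, C7-C6 and C11-C9 each drop to a single bond, while C1-C3, C10-C7 and C6-C11 each rise to a double bond. How high is the saddle point between these two structures? In which kind of energy is that height quoted, and from which point is it counted? The step drawn here, read from left to right, is an 8 pi electrocyclic ring closure of an octatetraene. The barrier is counted from the lowest conformer of the tetraene; the reactant end of the computed path is a coiled form of the chain that lies above that conformer, so a height counted from that end is smaller and is not the barrier of the reaction. What follows is electronic energy at ωB97M-V/def2-TZVP on geometries from B3LYP-D3(BJ)/def2-SVP in the gas phase, with each barrier counted from the reactant at its lowest located minimum, wherever nothing else is named. On that footing the tetraene faces a barrier of 18.7 kcal/mol in electronic energy above the reactant at its lowest located minimum at ωB97M-V/def2-TZVP//B3LYP-D3(BJ)/def2-SVP in the gas phase. What happens once zero-point energy enters? The step then shows a barrier of 19.5 kcal/mol in electronic energy with zero-point energy above the reactant at its lowest located minimum at ωB97M-V/def2-TZVP//B3LYP-D3(BJ)/def2-SVP in the gas phase. Going from electronic energy to electronic energy with zero-point energy at B3LYP-D3(BJ)/def2-SVP in the gas phase moves the barrier, counted from the reactant at its lowest located minimum, by 0.8 kcal/mol: the two values count as about the same. Enthalpy is the next kind of energy, and here the tetraene faces a barrier of 18.5 kcal/mol in enthalpy above the reactant at its lowest located minimum at ωB97M-V/def2-TZVP//B3LYP-D3(BJ)/def2-SVP in the gas phase. Going from electronic energy to enthalpy at B3LYP-D3(BJ)/def2-SVP in the gas phase moves the barrier, counted from the reactant at its lowest located minimum, by 0.2 kcal/mol: the two values count as about the same. The next height is the one that enters a rate constant: the thermal difference, at a stated temperature, between the saddle point and the state from which the count runs. For this kind of energy the calculation places the step at a barrier of 21.3 kcal/mol in free energy (harmonic, 1 atm) above the reactant at its lowest located minimum at ωB97M-V/def2-TZVP//B3LYP-D3(BJ)/def2-SVP in the gas phase. Going from electronic energy to free energy (harmonic, 1 atm) at B3LYP-D3(BJ)/def2-SVP in the gas phase raises the barrier, counted from the reactant at its lowest located minimum, by 2.6 kcal/mol. What does the treatment of the low modes do to that height? The treatment after Grimme brings a barrier of 20.8 kcal/mol in free energy (low modes after Grimme, 1 atm) above the reactant at its lowest located minimum at ωB97M-V/def2-TZVP//B3LYP-D3(BJ)/def2-SVP in the gas phase. The standard state is the remaining choice, and the two free energies for it come out as a barrier of 21.3 kcal/mol in free energy (harmonic, 1 M) above the reactant at its lowest located minimum at ωB97M-V/def2-TZVP//B3LYP-D3(BJ)/def2-SVP in the gas phase and a barrier of 20.8 kcal/mol in free energy (low modes after Grimme, 1 M) above the reactant at its lowest located minimum at ωB97M-V/def2-TZVP//B3LYP-D3(BJ)/def2-SVP in the gas phase. Does the starting point of the count matter as well? The reactant end of the computed path is a starting point of its own, and the same saddle point stands there at a barrier of 10.5 kcal/mol in electronic energy above the minimum at the reactant end of the path at ωB97M-V/def2-TZVP//B3LYP-D3(BJ)/def2-SVP in the gas phase. Where does the step lead? The step has a -22.2 kcal/mol reaction energy in electronic energy between the minima at the two ends of the path at ωB97M-V/def2-TZVP//B3LYP-D3(BJ)/def2-SVP in the gas phase. The step shows a -21.7 kcal/mol reaction energy in electronic energy between the minima at the two ends of the path at B3LYP-D3(BJ)/def2-SVP in the gas phase.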